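`C[Se@:3](=[O:7])[C:8]1([CH2:5]c2ccccc2)CCC1`

Se3 carries a methyl group, the oxygen O7 and the cyclobutane carbon C8. C8 also bears C5, a methylene carbon with a phenyl group, and H5 sits on C5. The step as drawn is `C[Se@:3](=[O:7])[C:8]1([CH2:5]c2ccccc2)CCC1>>C[Se:3][OH:7].c1ccc([CH:5]=[C:8]2CCC2)cc1`. The step drawn here, read from left to right, is a selenoxide syn elimination. The H5-O7 bond forms, H5-C5 and C8-Se3 break, C5-C8 rises to a double bond, and Se3-O7 drops to a single bond.

The forecaster reasoned that the C5-C8 double bond would conjugate with the phenyl ring and ease the transition state. The forecaster thought that the C8-Se3 bond at a quaternary ring carbon would be weak and would cleave readily. The forecaster assumed that rotation about C5-C8 would bring H5 syn to O7 at small cost. The forecaster concluded that these effects should keep the barrier low. The forecaster judged the selenoxide to be a high-energy species. It reasoned that the new oxygen-hydrogen bond and the styrene conjugation should outweigh the split into two molecules. The forecaster expected the reaction to release energy.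

Here the level is ωB97M-V/def2-TZVP//B3LYP-D3(BJ)/def2-SVP in the gas phase, energies are told in electronic energy and a barrier is measured from the reactant at its lowest located minimum, save where something else is named. The calculation finds a barrier of 25.8 kcal/mol at ωB97M-V/def2-TZVP//B3LYP-D3(BJ)/def2-SVP in the gas phase, in electronic energy, above the reactant at its lowest located minimum. The blind forecast of 20.0 kcal/mol for the barrier in electronic energy above the reactant at its lowest located minimum at ωB97M-V/def2-TZVP//B3LYP-D3(BJ)/def2-SVP in the gas phase turned out 5.8 kcal/mol too low. The next kind of energy brings a barrier of 22.0 kcal/mol at ωB97M-V/def2-TZVP//B3LYP-D3(BJ)/def2-SVP in the gas phase, in electronic energy with zero-point energy, above the reactant at its lowest located minimum. The quantity after that is the heat taken up at constant pressure on the way to the saddle point. For this quantity the step has a barrier of 21.9 kcal/mol at ωB97M-V/def2-TZVP//B3LYP-D3(BJ)/def2-SVP in the gas phase, in enthalpy, above the reactant at its lowest located minimum. Free energy comes next, with a barrier of 21.7 kcal/mol at ωB97M-V/def2-TZVP//B3LYP-D3(BJ)/def2-SVP in the gas phase, in free energy (harmonic, 1 atm), above the reactant at its lowest located minimum. Going from electronic energy to free energy (harmonic, 1 atm) at B3LYP-D3(BJ)/def2-SVP in the gas phase lowers the barrier, counted from the reactant at its lowest located minimum, by 4.1 kcal/mol. The treatment of low modes brings a barrier of 21.8 kcal/mol at ωB97M-V/def2-TZVP//B3LYP-D3(BJ)/def2-SVP in the gas phase, in free energy (low modes after Grimme, 1 atm), above the reactant at its lowest located minimum. The standard state comes at the end of the series, with a barrier of 21.7 kcal/mol at ωB97M-V/def2-TZVP//B3LYP-D3(BJ)/def2-SVP in the gas phase, in free energy (harmonic, 1 M), above the reactant at its lowest located minimum and a barrier of 21.8 kcal/mol at ωB97M-V/def2-TZVP//B3LYP-D3(BJ)/def2-SVP in the gas phase, in free energy (low modes after Grimme, 1 M), above the reactant at its lowest located minimum.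

The step has a -6.2 kcal/mol reaction energy at ωB97M-V/def2-TZVP//B3LYP-D3(BJ)/def2-SVP in the gas phase, in electronic energy, between the minima at the two ends of the path. The calculation also reports a -10.3 kcal/mol reaction energy at B3LYP-D3(BJ)/def2-SVP in the gas phase, in electronic energy, between the minima at the two ends of the path. The final figure is a 2.5 kcal/mol reaction energy at ωB97M-V/def2-TZVP//B3LYP-D3(BJ)/def2-SVP in the gas phase, in electronic energy, between the separate, relaxed molecules of the two sides. The blind forecast of -10.0 kcal/mol for the reaction energy in electronic energy between the separate, relaxed molecules of the two sides at ωB97M-V/def2-TZVP//B3LYP-D3(BJ)/def2-SVP in the gas phase turned out 12.5 kcal/mol too low.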